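The bonds that have to be made and broken can be read from the labelled atoms of the reaction: `COC(=O)[c:1]1[n:4][cH:5][cH:11][n:3][n:8]1.CC[C:10](C)=[CH2:9]>>CC[C@@:10]1(C)[C@@:1]2(C(=O)OC)[N:4]=[CH:5][C@H:11]([N:3]=[N:8]2)[CH2:9]1`. As drawn, from left to right, this step is a Diels-Alder reaction of an azine with an alkene.

The azine `COC(=O)[c:1]1[n:4][cH:5][cH:11][n:3][n:8]1` is a six-membered ring of three carbons and three nitrogens, running round as C1, N4, C5, C11, N3, N8. C1 stands between N4 and N8 and carries the methyl ester group. C5 and C11 are neighbouring ring carbons, each with one hydrogen, and N3 and N8 are bonded to each other. The alkene `[CH2:9]=[C:10](C)CC` has its double bond between C10 and C9. C9 is a methylene end with two hydrogens; C10 carries a methyl group and an ethyl group and has no hydrogen.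

Two bonds form: C1-C10 and C11-C9. The alkene carbon with the two alkyl groups joins the ring carbon with the ester group, and the methylene end joins C11, the ring carbon opposite it. No bond breaks outright, but the bonding inside both partners has to change. C10-C9 drops to a single bond. In the ring, C1-N8, C1-N4, N3-C11 and C5-C11 each drop to a single bond, while N8-N3 and N4-C5 each rise to a double bond.

The product `CC[C@:10]1(C)[CH2:9][C@@H:11]2[CH:5]=[N:4][C@@:1]1(C(=O)OC)[N:8]=[N:3]2` is a bridged cage with C1 and C11 as its bridgeheads, linked by three bridges of two atoms each: a carbon-nitrogen double bond, a nitrogen-nitrogen double bond and a saturated two-carbon bridge. C1 now bears the ester group, both ring nitrogens N4 and N8, and C10, which keeps its methyl and ethyl groups.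

Counted from the separated molecules: electronic energies, gas phase, geometries from B3LYP-D3(BJ)/def2-SVP throughout. This step's barrier reads 17.4 kcal/mol at M06-2X/def2-TZVP and 17.6 kcal/mol at ωB97M-V/def2-TZVP, a move by +0.2 kcal/mol. That move has a median of +0.3 kcal/mol in its class (221 steps computed alike) and runs from -0.1 kcal/mol to +0.6 kcal/mol in eight of ten: this step lies inside that span. A small median move, +0.3 kcal/mol: on a next step of this class computed alike allow for 0.4 kcal/mol around the barrier at M06-2X/def2-TZVP with the median added: so near the sum came to the barrier at ωB97M-V/def2-TZVP in eight of ten or more of these steps. On this step itself 17.4 kcal/mol with the median added gives 17.7 kcal/mol, 0.1 kcal/mol from the 17.6 kcal/mol at ωB97M-V/def2-TZVP: within that allowance.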